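`c1ccc(/[CH:2]=[CH:1]\[CH2:3][O:8][C:7]#[N:5])nc1`

Ring to keep in view at the transition state: six atoms, N5, C7, O8, C3, C1, C2, and back to N5. The reaction as drawn: `c1ccc(/[CH:2]=[CH:1]\[CH2:3][O:8][C:7]#[N:5])nc1>>c1ccc([C@@H:2]([N:5]=[C:7]=[O:8])[CH:1]=[CH2:3])nc1`. On the left sits an allyl cyanate. Its oxygen O8 hangs on the methylene carbon C3 and is singly bonded to C7, and C7 carries a triple bond to N5, with nothing else on either atom. C3 is attached to C1, which has one hydrogen and a double bond to C2, and that alkene is drawn Z. C2 holds one hydrogen and a pyridine ring, attached through the ring carbon next to the ring nitrogen. Now the changes. N5-C2 forms, and in the same step O8-C3 breaks. C1-C2 drops to a single bond and C3-C1 rises to a double bond. N5-C7 drops to a double bond and C7-O8 rises to a double bond. The right-hand side is an isocyanate: C2 is now a stereocentre carrying N5, and C3 is a bare methylene end.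

Of this reaction's class 47 reactions are computed by us and summarised on a card (the numbers of one class's reactions, counted together); each is, as drawn, a [3,3]-sigmatropic rearrangement of an allylic cyanate or thiocyanate to an isocyanate or isothiocyanate; all of them start from an allyl cyanate. The card's reactions differ from one another in the (Z) group on the end carbon of the allyl part of the cyanate; in all else that is drawn they are alike. The level is ωB97M-V/def2-TZVP//B3LYP-D3(BJ)/def2-SVP in the gas phase, the energies are electronic, and a barrier counts from the minimum at the reactant end of the path. The barriers on the card centre on a median of 18.9 kcal/mol and, for eight of ten, stay between 13.8 kcal/mol and 21.0 kcal/mol. Tried on its own members, each left out in turn, the median of the others misses the calculated barrier by 1.7 kcal/mol on the mean; 70% of these estimates lie within two kcal/mol. For this reaction, left out of the count, the card says 18.9 kcal/mol. For this reaction the calculation gives a barrier of 19.2 kcal/mol. This barrier lies inside the span in which eight of ten of the card's barriers lie. The estimate is 0.3 kcal/mol too low; this miss is smaller than the card's mean error, 1.7 kcal/mol. At the saddle point, for N5-C2 the card's middle eight tenths run from 2.42 Å to 2.66 Å, the card's estimate is 2.52 Å, the calculated length 2.47 Å; for O8-C3 the card's middle eight tenths run from 2.02 Å to 2.08 Å, the card's estimate is 2.04 Å, the calculated length 2.08 Å.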